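A forecaster working blind had the drawn structures, the bonds that change, the level, the medium and the question. What it could not see was any energy, any length or any bond order from the calculation. The reaction as drawn is `c1ccc([N+:4](=[CH2:3])[O-:9])cc1.CO[CH:6]=[CH2:5]>>CO[C@@H:6]1[CH2:3][N:4](c2ccccc2)[O:9][CH2:5]1`. As drawn, from left to right, this step is a 1,3-dipolar cycloaddition of a nitrone to an alkene. Partner A is `[CH2:3]=[N+:4]([O-:9])c1ccccc1`, which bears C3, N4 and O9, and partner B is `[CH2:5]=[CH:6]OC`, which bears C5 and C6.

What can anyone read off this drawing? N4 carries the phenyl group, C6 carries the methoxy group and C5 is the terminal methylene carbon. Two bonds must form, C3-C6 and O9-C5, and they close a five-membered ring of C3, N4, O9, C5 and C6. C3-N4 drops to a single bond. C6-C5 drops to a single bond.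

What could be argued from that alone? The forecaster reasoned that the methoxy group on C6 would push electron density onto C5. It expected C5 to be the nucleophilic end of partner B and C3 the electrophilic end of partner A. The drawn orientation pairs C5 with O9 and C3 with C6. The forecaster judged that frontier match to be weaker than in the other orientation. It expected the phenyl group to raise the cost of disturbing the dipole slightly. The forecaster reasoned that association into a complex would add to the climb from that starting point. It expected a barrier somewhat above the lowest that such a pairing could reach. The forecaster reasoned that the methoxy group on C6 would resist the contact with C3. It expected the two forming bonds to be close in length, with C3-C6 marginally the shorter. The forecaster pictured a strongly exothermic ring closure. It expected an early saddle point that would resemble the reactants more than the product.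

Is there a single saddle point between the two ends at all? In the calculation, along the path the bonds change in one stage. The saddle point carries a single imaginary frequency of 453i cm-1, and of the stretching of the two forming bonds in the imaginary mode, C3-C6 makes up 58%.

How long are the forming bonds at that point? The optimised structure has C3-C6 at 2.13 Å at the transition state, and the forecast of 2.20 Å for C3-C6 proved 0.07 Å too long, which counts as a hit. At the oxygen end the same structure has O9-C5 at 2.11 Å, and the forecast of 2.27 Å for O9-C5 proved 0.16 Å too long. For scale, the path ends with C3-C6 at 1.55 Å at the product end of the path and O9-C5 at 1.42 Å.

Distances need a second measure beside them. For that measure, the bond orders are of Wiberg's kind, in the IAO basis and the charges are IAO charges, at B3LYP-D3(BJ)/def2-SVP. How far have the bonds come? The saddle point has C3-C6 with a bond order of 0.42 at the transition state and O9-C5 with a bond order of 0.36. Among the bonds of the partners it has C3-N4 with a bond order of 1.30, C6-C5 with a bond order of 1.45 and N4-O9 with a bond order of 1.20. C3-C6 stands at 43% of its change in bond order, and O9-C5 stands at 37% of its change in bond order. The two forming bonds have made 40% of their change in bond order on average. As to the look of the saddle point, the blind forecast that the transition state would be early does not hold: the saddle point is central.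

Which pair of orbitals lies closest in energy? The gap from the HOMO of partner B to the LUMO of partner A at B3LYP-D3(BJ)/def2-SVP, 4.8 eV, is smaller than the gap from the HOMO of partner A to the LUMO of partner B at B3LYP-D3(BJ)/def2-SVP, 7.0 eV. How much charge passes between the partners? Partner B has given up 0.08 e of charge at the transition state, and partner A has taken up 0.08 e of charge at the transition state.

That leaves the energies, and they need a convention. From here on, unless something else is named, barriers are counted from the complex of the two partners and given in electronic energy, in the gas phase, at ωB97M-V/def2-TZVP//B3LYP-D3(BJ)/def2-SVP. For the ring closure the calculation finds a reaction energy of -27.6 kcal/mol in electronic energy between the minima at the two ends of the path at ωB97M-V/def2-TZVP//B3LYP-D3(BJ)/def2-SVP in the gas phase. How high is the climb to the saddle point? In the calculation, keeping the structures of the saddle point and of the minima on both sides as B3LYP-D3(BJ)/def2-SVP gave them, the barrier in electronic energy above the complex of the two partners in the gas phase is 17.7 kcal/mol at B3LYP-D3(BJ)/def2-SVP, 18.2 kcal/mol at M06-2X/6-31G(d), 15.6 kcal/mol at PBE0-D3(BJ)/def2-SVP, 17.2 kcal/mol at PBE0-D3(BJ)/def2-TZVP and 21.0 kcal/mol at ωB97M-V/def2-TZVP. The blind forecast of 15.0 kcal/mol for the barrier in electronic energy above the complex of the two partners at ωB97M-V/def2-TZVP//B3LYP-D3(BJ)/def2-SVP in the gas phase proved 6.0 kcal/mol too low.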